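The bonds to deal with in `O=[C:7]=[CH:8]Br.CC(C)[C:3](C)=[C:2]=O>>CC(C)[C@:3]1(C)[C:7](=O)[C@@H:8](Br)[C:2]1=O`: C8-C2 forms, C7-C3 forms, C8-C7 drops to a single bond, C3-C2 drops to a single bond.

The step drawn here, read from left to right, is a [2+2] cycloaddition of two ketenes to a cyclobutane-1,3-dione.

Every atom of both molecules ends up in the one product. Molecule one, `O=[C:7]=[CH:8]Br`, is bromoketene. C7 stands between its oxygen and C8, with a double bond to each. C8 is the other end of the ketene and carries one hydrogen and one bromine. Molecule two, `CC(C)[C:3](C)=[C:2]=O`, is a ketene with two alkyl groups at its carbon end. C2 stands between its oxygen and C3, again with a double bond to each. C3 carries a methyl group and an isopropyl group, and it has no hydrogen.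

The pairing is crosswise, worth drawing out once. C8, the end with the bromine, joins C2, the oxygen-bearing carbon of the other molecule. C3, the end with the two alkyl groups, joins C7, the oxygen-bearing carbon of bromoketene. The carbon-oxygen double bonds at C7 and C2 stay double as drawn, and neither oxygen takes part in a new bond.

What is new in `CC(C)[C@:3]1(C)[C:7](=O)[C@@H:8](Br)[C:2]1=O` is a four-membered all-carbon ring, running C3, C7, C8, C2 and back to C3. C7 and C2 are now ring ketone carbons, with C3 between them on one side and C8 on the other. C3 is a quaternary carbon, bearing its methyl and isopropyl groups beside its two ring bonds. C8 bears its hydrogen and bromine beside its own two ring bonds. C3 and C8 are both stereocentres, and the drawing fixes a configuration at each.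

Both barriers count from the separated molecules, at B3LYP-D3(BJ)/def2-SVP, with geometries and harmonic frequencies of that level, as ideal gases at 298.15 K and 1 atm each; in this class two molecules meet at the saddle point. A Gibbs free energy of activation adds to the electronic barrier the changes in zero-point energy, thermal enthalpy and, times minus the temperature, entropy. This reaction's barrier: 18.2 kcal/mol in electronic energy, 31.6 kcal/mol in free energy; the correction is +13.4 kcal/mol. By itself the entropy term is +13.2 kcal/mol: two molecules that moved freely are one unit at the saddle point, and that motion is now vibration. 99 reactions of the class are counted: their median correction is +13.8 kcal/mol, and four of five run from +12.9 kcal/mol to +14.7 kcal/mol; here it lies inside that range. A margin of 0.9 kcal/mol around the electronic barrier plus 13.8 kcal/mol took in at least four in five of these reactions: keep it for a further reaction. Here: 32.0 kcal/mol by the sum, 31.6 kcal/mol by the calculation: 0.4 kcal/mol apart, inside the margin.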